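`CC[CH:4](CC)[S:1][S@:3](C)=[O:9]`

C4 carries two ethyl groups and the hydrogen H4; its neighbour S1 is joined to S3, which bears a methyl group and the doubly bonded oxygen O9: `CC[CH:4](CC)[S:1][S@:3](C)=[O:9]>>CC[C:4](CC)=[S:1].C[S:3][OH:9]`. As drawn, from left to right, this step is a syn elimination of a thiosulfinate over five centres, giving a thiocarbonyl compound and a sulfenic acid. One open-chain molecule stands on the left, with S3 drawn as a stereocentre, and two molecules stand on the right: the thiocarbonyl compound, `CC[C:4](=[S:1])CC`, and the sulfenic acid, `C[S:3][OH:9]`. No species bears a formal charge as drawn. H4-O9 is the new bond on the product side, while C4-H4 and S1-S3 are lost. The break at S1-S3 separates the two products, with S1 in the thiocarbonyl compound and S3 in the acid. C4-S1 rises to a double bond, and S3-O9 drops to a single bond. The stereo mark at S3 is gone in the acid. At the transition state, C4, S1, S3, O9 and H4 form a ring of five atoms. Energies, geometries and harmonic frequencies alike come from B3LYP-D3(BJ)/def2-SVP, gas phase; in this class one molecule becomes two; each reaction energy is the difference between the separate, relaxed molecules of the two sides: what the product side has, less what the reactant side has. This step has an electronic reaction energy of 13.0 kcal/mol; with zero-point energy it stands at 10.6 kcal/mol: a correction of -2.4 kcal/mol. Every vibration keeps some energy even at absolute zero, its zero-point energy; where one molecule splits, some of its vibrations turn into translation and rotation of the two parts, which takes from the product side's zero-point energy. Whatever the class, over 8,144 computed steps in which one molecule becomes two, the largest with 24 non-hydrogen atoms, the corrections have their median at -3.8 kcal/mol; -5.0 kcal/mol to -2.4 kcal/mol holds four in five; so a step of no known class is estimated by its electronic reaction energy less 3.8 kcal/mol, with 1.4 kcal/mol as the margin. -2.5 kcal/mol is the median correction of 83 counted steps of this one class; four in five of them lie from -2.8 kcal/mol to -2.0 kcal/mol; this step's own correction lies inside that range. The class's rule gives a further step's reaction energy with zero-point energy as its electronic reaction energy less 2.5 kcal/mol, give or take 0.5 kcal/mol (how far that range reaches from its median); it is the correction's spread that the margin measures: how accurate the reaction energy is at this level is another matter. On this step the coarser rule gives 9.2 kcal/mol against 10.6 kcal/mol computed: 1.4 kcal/mol apart, inside the coarser rule's margin of 1.4 kcal/mol. By the class's median, 13.0 kcal/mol less 2.5 kcal/mol, the estimate for this step is 10.5 kcal/mol: a gap of 0.1 kcal/mol to the computed 10.6 kcal/mol, inside the class's margin of 0.5 kcal/mol; here the class's rule comes nearer.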